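The forecaster saw the structures, the bonds that change, the level and the medium, and none of the calculation's numbers. The reaction as drawn is `O(Cc1c[c:7](ccc1)[CH:6]OC)c1cc(ccc1C)C.[CH2:5]=[CH:9]C(OC)=O>>Cc1ccc(C)c(c1)OCc1c[c:7](ccc1)[C@@H:6](OC)[CH2:5][CH:9]C(=O)OC`.

As drawn, the step is an addition of a carbon radical to an alkene that carries an acceptor group.

On the drawing, C6 carries a hydrogen, the methoxy group and the aryl ring, while C5 is the terminal alkene carbon of the methyl acrylate and C9 bears the ester group. C6-C5 forms. In the product, C5-C9 has dropped to a single bond.

The forecaster reasoned that the radical at C6 would give up considerable delocalisation into the ring at C7 on addition, and that this should raise the barrier. The forecaster argued that the oxygen lone pair would make the radical electron-rich. The forecaster thought that the ester group would lower the acceptor orbital of the alkene, so that charge transfer to the acrylate should help the transition state. These effects were expected to offset each other in part. The forecaster expected a barrier close to that of a plain benzyl radical and clearly above that of a simple alkyl radical. The forecaster judged that the aryl ether arm would have little electronic effect. The forecaster pictured the large flexible arm in contact with the acrylate on the reactant side. It expected part of that contact to be lost at the transition state, adding a little to the barrier. The forecaster reasoned that a stabilised radical and a step that was not strongly exothermic would give a transition state somewhat less early than that of a reactive alkyl radical.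

Now the calculated energies. The zero is the two partners' complex, in gas-phase electronic energy.

OrbMol v2 (a neural network potential) yielded the energies and structures.

The addition of the substrate to the methyl acrylate has a 9.3 kcal/mol barrier. The blind guess of 11.0 kcal/mol for the barrier came out 1.7 kcal/mol too high. The same step comes with a reaction energy of -11.4 kcal/mol from start to end of the path. One arrangement and conformer of the partners was followed, and a lower one is not ruled out.

Then the geometry, bond by bond. The alkene bond shows C5-C9 measuring 1.32 Å at the reactant end, C5-C9 at 1.37 Å at the saddle and C5-C9 at 1.48 Å at the path's product end. The bond from the radical carbon into the ring shows C6-C7 measuring 1.41 Å at the path's reactant end, C6-C7 at 1.44 Å at the saddle point and C6-C7 at 1.51 Å at the path's end. The new bond shows C6-C5 measuring 1.56 Å at the product end and C6-C5 at 2.17 Å at the saddle point. The guess of 2.26 Å for C6-C5 was 0.09 Å too long. The potential was fitted to ωB97M-V in def2-TZVPD.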